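`CO[C:4]1=[CH:8]C[CH:2]=[CH:1]1.CC(=O)OC[CH:6]=[O:5]`

Consider one case in detail. The five-membered ring of the diene carries a methoxy group on C4, an inner carbon bonded directly to the terminal carbon C8. The other terminal carbon, C2, has C1 as its inner neighbour, and C1 bears only hydrogen. A methylene carbon joins C2 and C8 and closes the ring. In the partner, the aldehyde carbon C6 is double-bonded to O5 and carries the acetoxymethyl group. The reaction as drawn is `CO[C:4]1=[CH:8]C[CH:2]=[CH:1]1.CC(=O)OC[CH:6]=[O:5]>>CO[C:4]1=[CH:1][C@@H:2]2C[C@H:8]1[O:5][C@@H:6]2COC(C)=O`.

As drawn, from left to right, this step is a hetero-Diels-Alder reaction of a diene with a heterodienophile.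

The drawing requires that C2-C6 forms and that C8-O5 forms. C6-O5 drops to a single bond, C1-C4 rises to a double bond, and C2-C1 and C4-C8 each drop to a single bond. At the endo transition state considered here, the reacting atoms form a ring of six atoms. How high does this saddle point lie above the separated molecules? And what does the phrase "the barrier" denote, when one structure can carry several energies?

Here the level is ωB97M-V/def2-TZVP//B3LYP-D3(BJ)/def2-SVP in the gas phase, energies are told in electronic energy and a barrier is measured from the separated molecules, save where something else is named. On this footing, the calculation places the saddle point at a 21.1 kcal/mol barrier above the separated molecules, in electronic energy at ωB97M-V/def2-TZVP//B3LYP-D3(BJ)/def2-SVP in the gas phase. The barrier figures that follow describe this same saddle point, and what differs between them is the energy attached to it. The kinds of energy are taken in sequence, starting from that bare electronic value.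

Next comes a 23.4 kcal/mol barrier above the separated molecules, in electronic energy with zero-point energy at ωB97M-V/def2-TZVP//B3LYP-D3(BJ)/def2-SVP in the gas phase. For the following kind of energy, going from electronic energy to enthalpy at B3LYP-D3(BJ)/def2-SVP in the gas phase raises the barrier, counted from the separated molecules, by 1.6 kcal/mol. The sequence then continues with a 36.1 kcal/mol barrier above the separated molecules, in free energy (harmonic, 1 atm) at ωB97M-V/def2-TZVP//B3LYP-D3(BJ)/def2-SVP in the gas phase. Handling the low modes by the alternative scheme gives a 37.4 kcal/mol barrier above the separated molecules, in free energy (low modes after Grimme, 1 atm) at ωB97M-V/def2-TZVP//B3LYP-D3(BJ)/def2-SVP in the gas phase.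

One convention remains open. A standard state is the reference concentration of each dissolved species to which a free energy refers. With the harmonic treatment, the molar reference gives a 34.2 kcal/mol barrier above the separated molecules, in free energy (harmonic, 1 M) at ωB97M-V/def2-TZVP//B3LYP-D3(BJ)/def2-SVP in the gas phase. Its low-mode counterpart is a 35.5 kcal/mol barrier above the separated molecules, in free energy (low modes after Grimme, 1 M) at ωB97M-V/def2-TZVP//B3LYP-D3(BJ)/def2-SVP in the gas phase.

What remains is where the step leads. The path ends at a reaction energy of -4.4 kcal/mol between the minima at the two ends of the path, in electronic energy at ωB97M-V/def2-TZVP//B3LYP-D3(BJ)/def2-SVP in the gas phase. The same minima show a reaction energy of -0.5 kcal/mol between the minima at the two ends of the path, in electronic energy at B3LYP-D3(BJ)/def2-SVP in the gas phase.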